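The question is how high the barrier of the step `c12c(nccc2NCCNc2cc(n[c:6](n2)[Cl:1])C)cc(cc1)Cl.CCC[NH2:8]>>c1c(n[c:6]([NH2+:8]CCC)nc1C)NCCNc1ccnc2cc(Cl)ccc12.[Cl-:1]` stands, and how long C6-N8 and C6-Cl1 are at its transition state. The forecaster saw the structures, the bonds that change, the level and the medium, but no number of the calculation. In the substrate, C6 stands between the two ring nitrogens and bears Cl1, and N8 is the nitrogen of the propylamine. On the product side, C6-N8 is a new bond, C6-Cl1 is lost, and an ammonium cation stands beside a chloride anion.

As drawn, the step is an attack by a neutral amine on a heteroaryl carbon that bears chlorine.

The forecaster reasoned that the neutral amine would build up strong charge separation, and that this should be costly in the gas phase. It thought the two flanking ring nitrogens would activate C6 only moderately, since the amino and methyl groups on the ring should lower its electrophilicity. The forecaster expected a contact between the departing chloride and an N8 hydrogen to offset part of the cost. It concluded that the cost of separating charges and disturbing the ring would outweigh this help. The forecaster argued that charge separation would have to be advanced before the chloride could depart, so N8 should be firmly bound. The forecaster expected a fairly advanced attack by N8. It expected C6-Cl1 to be clearly stretched, with substantial ionic character in the departing chloride.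

Both energies and geometries rest on a neural network potential named OrbMol v2. Gas-phase electronic energy is meant, counted from the separate molecules. For this step the computation finds a barrier of 17.4 kcal/mol. The blind forecast of 30.0 kcal/mol for the barrier ended up 12.6 kcal/mol too high. A single initial conformer stands behind the barrier.

GFN2-xTB supplied charges and Wiberg bond orders. On the forming bond, the optimised structures give C6-N8 of length 1.46 Å at the end of the path and a C6-N8 distance of 1.77 Å in the transition structure. The forecast of 1.66 Å for C6-N8 came out 0.11 Å too short. The saddle point has C6-N8 with a bond order of 0.51, and beside it stands C6-Cl1 with a bond order of 0.79. Turning to the leaving chlorine, the structures show C6-Cl1 measuring 1.74 Å in the path's first minimum and a C6-Cl1 distance of 1.88 Å at the transition state. The guess of 2.25 Å for C6-Cl1 proved 0.37 Å too long. The potential was fitted to ωB97M-V with def2-TZVPD. One shift fitted to DFT on similar steps lowered the energy of the saddle point by three tenths of a kcal/mol.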